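The forecaster could see the two structures, the bonds that change, the level and the medium. It could see no number of the calculation: no energy, no length, no geometry of the transition state. The step as drawn is `[H]/[N:9]=[CH:5]/[N:3](O)[CH3:8]>>O/[N:3]=[CH:5]/[NH:9][CH3:8]`.

What do the structures themselves say? C8 is the carbon of a methyl group, and it stands on N3, which also carries the hydroxyl group. N3 is joined to C5, and C5 is joined to N9, which carries a hydrogen. On the product side C8 stands on N9, and the hydroxyl group stays on N3. So C8-N3 breaks and C8-N9 forms, while N3-C5 rises to a double bond and C5-N9 drops to a single bond. The hydrogen stays on N9, and no proton moves.

How high should the barrier be? The forecaster pictured a bridged transition state with the methyl group roughly equidistant from both nitrogens. It reasoned that a shift of this kind is thermally unfavourable. The forecaster concluded that the barrier should be high, above any simple bond rotation or proton transfer. It also reasoned that the delocalised frame could hold the bridging methyl, which should keep the barrier from climbing further.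

Where should the transition state lie, and how long should the two partial bonds be? The forecaster judged the reaction to be close to thermoneutral. It reasoned that the transition state should then be central. Both partial bonds were expected to be longer than a normal single bond and short of non-bonded contact. The forecaster expected C8-N3 to be marginally shorter than C8-N9.

How high is the barrier in the calculation? What follows is electronic energy at ωB97M-V/def2-TZVP on geometries from B3LYP-D3(BJ)/def2-SVP in the gas phase wherever nothing else is named, with each barrier counted from the minimum at the reactant end of the path. The calculation gives a barrier in electronic energy above the minimum at the reactant end of the path at ωB97M-V/def2-TZVP//B3LYP-D3(BJ)/def2-SVP in the gas phase that comes to 75.6 kcal/mol. The blind forecast of 55.0 kcal/mol for the barrier in electronic energy above the minimum at the reactant end of the path at ωB97M-V/def2-TZVP//B3LYP-D3(BJ)/def2-SVP in the gas phase was 20.6 kcal/mol too low.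

What lengths do the two partial bonds reach? The ends of the path give the scale, with C8-N3 at 1.45 Å at the reactant end of the path and C8-N9 at 1.45 Å at the product end of the path. For the forming bond the optimised structure has C8-N9 at 2.16 Å at the transition state. The forecast of 2.10 Å for C8-N9 was 0.06 Å too short, which counts as a hit. The breaking bond comes out with C8-N3 at 2.18 Å. The forecast of 2.05 Å for C8-N3 was 0.13 Å too short, which counts as a hit. Side by side, C8-N9 at the transition state, 2.16 Å, and C8-N3, 2.18 Å, are about the same.

What holds the reacting atoms together at this point? By bond order is meant the Wiberg bond order in the IAO basis, by charge the IAO charge, at B3LYP-D3(BJ)/def2-SVP. Around the methyl carbon the calculation has a bond order of 0.44 for C8-N9 at the transition state and a bond order of 0.41 for C8-N3. Along the chain through C5 stand a bond order of 1.45 for N3-C5 and a bond order of 1.53 for C5-N9. Along the path the bonds change in one stage.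

Where does the charge go? The two nitrogens and the methyl carbon carry N3 with a charge of -0.03 e at the reactant end of the path, N9 with a charge of -0.50 e and C8 with a charge of -0.28 e. The same three atoms then carry N3 with a charge of -0.17 e at the transition state, N9 with a charge of -0.45 e and C8 with a charge of -0.27 e.

How far has each bond come? C8-N9 stands at 43% of its change in bond order, and C8-N3 stands at 59% of its change in bond order. At the transition state, C8-N9 is less advanced than C8-N3. Between the two bonds the computed structure shows a synchronicity of 0.84 at the transition state. The two forming and breaking bonds have made 51% of their change in bond order on average at the transition state. For the position of the saddle point on the path, the blind forecast that the transition state would be central holds: the transition state is central.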